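The bonds to be made and broken in `C[C:2]1=[CH:8][C:1](=O)[C@:3]1(C)OC(F)(F)F>>C/[C:2]([CH:8]=[C:1]=O)=[C:3](\C)OC(F)(F)F` are C1-C3, which is lost, and three bonds that change their order: C1-C8, C2-C3 and C8-C2. The step drawn here, read from left to right, is an electrocyclic ring opening of a cyclobutenone to a vinylketene. The reactant has a four-membered ring whose atoms run C1, C8, C2, C3, and the bond between C3 and C1 closes it. C1 is the carbonyl carbon of the ring and carries the oxygen as its one substituent. C8 bears one hydrogen. C2, its partner in the ring double bond, bears a methyl group. C3 is the saturated ring carbon, bonded to both C1 and C2. It bears a methyl group and a trifluoromethoxy group, attached through that group's oxygen, and it is the one stereocentre of the molecule, drawn with a defined configuration. All four ring atoms are reacting atoms. The two methyl groups, the hydrogen on C8, the carbonyl oxygen and the trifluoromethoxy group stay on the atoms that carry them. C1-C3 breaks, and the ring is opened. C8-C2 drops to a single bond. C1-C8 rises to a double bond, and C2-C3 rises to a double bond. What is new in the product is an open chain with two features. C1 now carries two double bonds, one to oxygen and one to C8, as the carbon of a ketene unit. C2-C3 is a tetrasubstituted double bond, and C3 is no longer a stereocentre. The drawn product places the two methyl groups on the same side of C2-C3. B3LYP-D3(BJ)/def2-SVP for energies, geometries and harmonic frequencies alike, an ideal gas at 298.15 K and 1 atm; in this class one molecule passes through the saddle point, and barriers count from the reactant at its lowest located minimum. From electronic to Gibbs free energy a barrier adds three changes: zero-point energy, thermal enthalpy, and entropy times minus the temperature. 32.3 kcal/mol in electronic energy, 29.0 kcal/mol in free energy: a correction of -3.3 kcal/mol. The entropy term alone comes to -1.4 kcal/mol: a single molecule keeps its translation and nearly all its rotation on the way to the saddle point. 606 reactions of the class are counted: their median correction is -1.8 kcal/mol, and four of five run from -2.4 kcal/mol to -1.3 kcal/mol; here it lies under that range. Among these reactions a correction of -1.8 kcal/mol brought the electronic barrier to the one in free energy, within a margin of 0.6 kcal/mol, in at least four cases in five. 32.3 kcal/mol less 1.8 kcal/mol leaves 30.5 kcal/mol; computed: 29.0 kcal/mol; the gap, 1.5 kcal/mol, lies outside the margin.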